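For the step `C[C:6](=O)[O:9]/[C:2](C)=[CH:1]\[C:8](c1ccccc1F)=[O:4]>>C[C:6](=O)[O:4]/[C:8](c1ccccc1F)=[CH:1]\[C:2](C)=[O:9]`, how high is the barrier, how long are the two changing carbon-oxygen bonds at the transition state, and where on the path does that transition state stand?

The forecaster saw the two structures and the bonds that change, and it saw no number of the calculation. The drawing itself gives the connections. In the reactant the acetyl carbon C6 is bonded to O9, and O9 is bonded to C2, which also bears a methyl group. C2 is joined by a double bond to C1, and C1 is joined to C8, which carries the fluorophenyl ring and the ketone oxygen O4. In the product the same chain is read the other way: the acetyl group is on O4, O9 is the ketone oxygen on C2, and the double bond lies between C8 and C1. As drawn, from left to right, this step is a 1,5-shift of an acyl group between the two oxygens of an enol ester of a 1,3-dicarbonyl compound. O4-C6 forms and O9-C6 breaks. As drawn, C8-C1 rises to a double bond and C2-O9 rises to a double bond, while O4-C8 drops to a single bond and C1-C2 drops to a single bond. The drawing gives neither a distance nor an energy.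

The forecaster pictured C6 partly bound to both oxygens at the transition state. It expected C6 to be pseudo-tetrahedral there. The forecaster reasoned that the two oxygens were electronically similar, so that the transition state should be nearly symmetric. The forecaster judged that its position on the path should be central. The forecaster expected the forming O4-C6 bond to be slightly longer there than the breaking O9-C6 bond. For the energy, the forecaster reasoned that the acetyl carbon must become tetrahedral. It expected the conjugation of the ester with O9 to be lost as well. The forecaster concluded that both costs would show in the barrier.

The lengths come first. The path is framed by O9-C6 at 1.38 Å at the reactant end of the path and O4-C6 at 1.39 Å at the product end of the path. The optimised transition state has O4-C6 at 1.73 Å at the transition state. The forecast of 1.98 Å for O4-C6 was 0.25 Å too long. The bond to the departing oxygen appears in the same structure as O9-C6 at 1.73 Å. The forecast of 1.90 Å for O9-C6 was 0.17 Å too long. Set beside each other, O4-C6 at the transition state, 1.73 Å, and O9-C6, 1.73 Å, are about the same.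

The next question is how far the bonding has moved, and for that a scale is needed: charges are IAO charges and bond orders are Wiberg bond orders in the IAO basis, at B3LYP-D3(BJ)/def2-SVP. At the saddle point the calculation shows O4-C6 with a bond order of 0.48 at the transition state and O9-C6 with a bond order of 0.48. The carbon chain of the bridge has C8-C1 with a bond order of 1.35 and C1-C2 with a bond order of 1.34. Its two carbon-oxygen links have C2-O9 with a bond order of 1.40 and O4-C8 with a bond order of 1.35. Measured against the two ends of the path, O4-C6 has made 49% of its change in bond order, and O9-C6 has made 52% of its change in bond order. On average the two forming and breaking bonds stand at 51% of their change in bond order. The blind forecast that the transition state would be central holds: the transition state is central.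

The course of the transfer comes next. The path runs in one stage, and along the path O9-C6 and O4-C6 change together. The charges can be read atom by atom along the same path. The migrating carbon has a charge of 0.54 e on C6 at the reactant end of the path and a charge of 0.55 e on C6 at the transition state. The receiving oxygen has a charge of -0.44 e on O4 at the reactant end of the path and a charge of -0.40 e on O4 at the transition state. The departing oxygen has a charge of -0.33 e on O9 at the reactant end of the path and a charge of -0.39 e on O9 at the transition state.

The energy is the last question, and its convention is this: energies are given in free energy (low modes after Grimme, 1 atm) at ωB97M-V/def2-TZVP//B3LYP-D3(BJ)/def2-SVP in the gas phase, unless something else is named, and a barrier is counted from the minimum at the reactant end of the path. The balance of the step is a -0.3 kcal/mol reaction energy in free energy (low modes after Grimme, 1 atm) between the minima at the two ends of the path at ωB97M-V/def2-TZVP//B3LYP-D3(BJ)/def2-SVP in the gas phase. The climb to the transition state comes out as a 14.1 kcal/mol barrier in free energy (low modes after Grimme, 1 atm) above the minimum at the reactant end of the path at ωB97M-V/def2-TZVP//B3LYP-D3(BJ)/def2-SVP in the gas phase. The blind forecast of 30.0 kcal/mol for the barrier in free energy (low modes after Grimme, 1 atm) above the minimum at the reactant end of the path at ωB97M-V/def2-TZVP//B3LYP-D3(BJ)/def2-SVP in the gas phase was 15.9 kcal/mol too high.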